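Start with what the forecaster could see, and what it could not. It had the structures, the list of bonds that change, the level, the medium and the question. It had no number from the calculation. You stand in the same place now, so here is the reaction as drawn: `C[C:5](=O)/[C:1](N)=[CH:4]\[C:8](N)=O>>C[C:5](=O)[C:8](N)=O.N[C:1]#[CH:4]`. Read it atom by atom. C1 carries the amino group and the acetyl carbon C5, while C4 carries one hydrogen and the amide carbon C8. A double bond joins C1 and C4. In this step C8-C4 breaks, C5-C1 breaks and C8-C5 forms, so the two carbonyl carbons end up bonded to each other in one product. C1-C4 rises to a triple bond in the other product. The reacting atoms C1, C4, C8 and C5 form a ring of four atoms at the transition state.

What would you make of that? The forecaster reasoned that two strong carbon-carbon bonds would be lost and only one regained. It argued that the new bond would join two electron-poor carbonyl carbons that should repel each other. The forecaster judged that the step would be strongly endothermic and that each of these points would push the barrier up. A step of that kind should have a late transition state, with the triple bond largely developed and the breaking bonds extended. The forecaster expected C8-C4 to stretch further than C5-C1 because the amide nitrogen on C8 could stabilise a developing cation there. It expected C8-C5 to be still only partly made at that point.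

Now open the calculation. Before any energy, fix the terms: the level is ωB97M-V/def2-TZVP//B3LYP-D3(BJ)/def2-SVP in the gas phase and the energies are given in electronic energy, unless something else is named; a barrier is counted from the minimum at the reactant end of the path. How high is the step? The calculation arrives at a barrier in electronic energy above the minimum at the reactant end of the path at ωB97M-V/def2-TZVP//B3LYP-D3(BJ)/def2-SVP in the gas phase that comes to 99.6 kcal/mol. The blind forecast of 78.0 kcal/mol for the barrier in electronic energy above the minimum at the reactant end of the path at ωB97M-V/def2-TZVP//B3LYP-D3(BJ)/def2-SVP in the gas phase lies 21.6 kcal/mol under the calculated value. And the energy of the whole step? Here you have a reaction energy of 37.9 kcal/mol in electronic energy between the minima at the two ends of the path at ωB97M-V/def2-TZVP//B3LYP-D3(BJ)/def2-SVP in the gas phase.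

What sort of saddle point is this? It has a single imaginary frequency of 767i cm-1, and the path runs in one stage.

Turn to the ring itself, bond by bond. For the bond that joins the carbonyl carbons, the optimised structures give C8-C5 measuring 1.55 Å at the product end of the path and C8-C5 measuring 1.83 Å at the transition state. The forecast of 2.05 Å for C8-C5 is 0.22 Å longer than the calculated value. On the amide side, the breaking bond has C8-C4 measuring 1.48 Å at the reactant end of the path and C8-C4 measuring 2.19 Å at the transition state. The forecast of 2.10 Å for C8-C4 is 0.09 Å shorter than the calculated value and counts as a hit. That leaves the acetyl side, where you read C5-C1 measuring 1.53 Å at the reactant end of the path and C5-C1 measuring 1.60 Å at the transition state.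

One convention comes in here: the bond orders are of Wiberg's kind, in the IAO basis and the charges are IAO charges, at B3LYP-D3(BJ)/def2-SVP. How far has each bond come? The calculation assigns a bond order of 0.54 for C8-C5 at the transition state, a bond order of 0.22 for C8-C4 and a bond order of 0.73 for C5-C1. The fourth bond of the ring carries a bond order of 1.90 for C1-C4. C8-C5 has made 61% of its change in bond order, and C8-C4 has made 79% of its change in bond order. For the acetyl side, C5-C1 has made 24% of its change in bond order. At the transition state, C8-C4 is further along than C5-C1. Along the path C8-C5 changes before C5-C1. And the motion over the saddle point? Of the stretching of the three forming and breaking bonds in the imaginary mode, C8-C5 makes up 49%. Across the ring, the three forming and breaking bonds have made 54% of their change in bond order on average at the transition state, with a synchronicity of 0.72 at the transition state.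

Where, then, on the path does the saddle point stand? The blind forecast that the transition state would be late does not hold: the saddle point is central.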